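`C[N+:2]([C-:9](c1ccccc1F)[CH:3]=[CH2:4])=[CH2:8]>>C[N:2]1[C:9](c2ccccc2F)=[CH:3][CH2:4][CH2:8]1` and `C[N+:2]([C-:9](c1ccc(Cl)cc1)[CH:3]=[CH2:4])=[CH2:8]>>C[N:2]1[C:9](c2ccc(Cl)cc2)=[CH:3][CH2:4][CH2:8]1`.

One class holds both reactions shown: taken from left to right as drawn, either one is a 1,5-electrocyclisation of a C-vinyl azomethine ylide.

The single change between the two structures is the group on C9: a 2-fluorophenyl group in the 2-fluorophenyl member and a 4-chlorophenyl group in the 4-chlorophenyl member. The left-hand side of each reaction is an open-chain ylide. In it, N2 carries a formal positive charge and a double bond to the methylene carbon C8, while C9 carries a formal negative charge and a vinyl unit made of C3 and C4. The right-hand side is a neutral five-membered ring with one nitrogen atom, and its ring atoms run N2, C9, C3, C4, C8. In both reactions, C8-C4 forms and closes this ring. N2-C8 drops to a single bond, C3-C4 drops to a single bond, and C9-C3 rises to a double bond. No bond is lost outright, and both formal charges are gone. On both sides the changed group is bonded directly to C9, an atom whose bond changes. The fluorine of the 2-fluorophenyl member stands on the ring carbon next to the one bonded to C9. The chlorine of the 4-chlorophenyl member stands on the ring carbon opposite that one.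

Gas phase and electronic energy are common to the four reaction energies; the same structures, those optimised at B3LYP-D3(BJ)/def2-SVP, are used at both levels; for both members the reaction energy is taken between the reactant and the product, each at its lowest located minimum, right-hand side less left-hand side; lower means further towards the negative; at 1.0 kcal/mol or less apart, two reaction energies are too close to call.

Taken at B3LYP/def2-SVP, the reaction energy is -37.4 kcal/mol in the 2-fluorophenyl member's case and -39.2 kcal/mol in the 4-chlorophenyl member's: the 4-chlorophenyl member is lower in reaction energy by 1.8 kcal/mol.

The reaction energies at B3LYP-D3(BJ)/def2-SVP are -36.6 kcal/mol (the 2-fluorophenyl member) and -38.5 kcal/mol (the 4-chlorophenyl member): a difference of 1.9 kcal/mol, and the 4-chlorophenyl member lies lower.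

The 4-chlorophenyl member's reaction energy less the 2-fluorophenyl member's equals the energy of an exchange on paper, in which the 4-chlorophenyl member's reaction runs forwards and the 2-fluorophenyl member's backwards.

Between B3LYP/def2-SVP and B3LYP-D3(BJ)/def2-SVP the shifts in reaction energy are +0.8 kcal/mol for the 2-fluorophenyl member, +0.7 kcal/mol for the 4-chlorophenyl member; that takes the difference from -1.8 kcal/mol to -1.9 kcal/mol: a change of 0.1 kcal/mol.

For this class the count runs over 154 pairs, which draw on 112 reactions: this change of level shifts a reaction energy by 0.6 kcal/mol and the difference within a pair by 0.2 kcal/mol, median sizes; in eight pairs out of ten the difference changes by at most 0.8 kcal/mol; a lower member can be named at B3LYP/def2-SVP in 129 pairs: at B3LYP-D3(BJ)/def2-SVP the same member is lower in 126, the other in none, and the call is too close in 3; the pairs counted for the class include this pair.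

In the case of one more pair from this class, carry the difference at B3LYP/def2-SVP over unchanged; eight times out of ten the difference at B3LYP-D3(BJ)/def2-SVP lies within 0.8 kcal/mol of that; in 126 of the 129 ranked pairs the lower member stays the same; one reaction energy alone shifts by 0.6 kcal/mol in the median, at least double the 0.2 kcal/mol of a difference; whether either level is right in itself, these counts do not say.

For this pair the rule is off by 0.1 kcal/mol, a miss within the 0.8 kcal/mol that covers eight pairs in ten; and the 4-chlorophenyl member keeps the lower reaction energy from B3LYP/def2-SVP to B3LYP-D3(BJ)/def2-SVP.

How often such an estimate holds was counted on some computed cases of the class; for further cases it may hold less often.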